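`C[N:1]1[C:7](=[O:3])[C:5](=O)[C:8](Cl)=[C:2]1c1cccc(F)c1`

Which of the bonds at N1, C7 and C5 have to be made and broken in `C[N:1]1[C:7](=[O:3])[C:5](=O)[C:8](Cl)=[C:2]1c1cccc(F)c1>>C/[N:1]=[C:2](\c1cccc(F)c1)[C:8](Cl)=[C:5]=O.[C-:7]#[O+:3]`?

As drawn, from left to right, this step is a loss of carbon monoxide from a pyrrole-2,3-dione to an imidoylketene.

Two bonds break, N1-C7 and C7-C5, and no new bond forms between atoms that were apart. The reactant is a five-membered ring of one nitrogen and four carbons. N1 bears a methyl group and is bonded to C7 and C2. C7 carries O3 as a carbonyl oxygen and is bonded to C5, a second carbonyl carbon, whose oxygen has no label. C5 is bonded to C8, which bears the chlorine. C8 is double-bonded to C2, which bears the meta-fluorophenyl group and is bonded to N1.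

C7 and O3 leave as carbon monoxide, with O3 as the only partner of C7. C7-O3, drawn double in the ring, is drawn triple in this small product, with a formal negative charge on C7 and a formal positive charge on O3. The imidoylketene is an open chain running from N1 through C2 and C8 to C5. N1-C2 rises to a double bond, and the two neighbours of N1 are now the methyl carbon and C2. C8-C2 drops to a single bond, and C5-C8 rises to a double bond. C5 now has two neighbours, C8 and its oxygen, and is double-bonded to each.

Every barrier here is an electronic energy at B3LYP-D3(BJ)/def2-SVP; barriers are heights above the reactant at its lowest located minimum; the structures are the gas-phase ones throughout, and a solvent model is laid on them in single-point calculations.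

From a conductor-like polarizable continuum model of acetonitrile to the SMD (solvation model based on density) continuum model of acetonitrile this step's barrier goes from 55.8 kcal/mol to 57.7 kcal/mol: the change of model shifts the barrier by +1.9 kcal/mol.

With 245 steps of this class counted, a median shift of +1.6 kcal/mol is found, and a span of +1.3 kcal/mol to +1.9 kcal/mol for eight of ten; this step, itself counted, lies at the upper edge of that span.

When a further step of the class is taken up, add 1.6 kcal/mol to the value in the conductor-like model of acetonitrile, and the result estimates that step's barrier in the SMD model of acetonitrile, in most cases within 0.3 kcal/mol, the farthest that the span runs from its median; the margin is on the shift alone, not on how true either model is.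

On the present step 55.8 kcal/mol plus 1.6 kcal/mol comes out at 57.4 kcal/mol, beside 57.7 kcal/mol computed in the SMD model of acetonitrile, a distance of 0.3 kcal/mol, inside the margin; with nothing added the gap would be 1.9 kcal/mol.

How often such an estimate holds was counted on some computed cases of the class; for further cases it may hold less often.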